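`N#C[C:1]1=[C:3](c2ccoc2)[C@@H:2]2O[C@H:8]1[CH:7]=[CH:9]2>>N#C[c:1]1[c:3](-c2ccoc2)[cH:2]o[cH:8]1.[CH:9]#[CH:7]`

`N#C[C:1]1=[C:3](c2ccccc2F)[C@H:2]2O[C@@H:8]1[CH:7]=[CH:9]2>>N#C[c:1]1[c:3](-c2ccccc2F)[cH:2]o[cH:8]1.[CH:9]#[CH:7]`

The two reactions drawn here belong to one class: read from left to right, each is a retro-Diels-Alder loss of an alkyne from a 7-oxanorbornadiene to a furan.

The single change between the two structures is the group on C3. In the 3-furyl member it is a five-membered ring with one oxygen, joined to C3 through a ring carbon that is not bonded to that oxygen. In the 2-fluorophenyl member it is a six-membered carbon ring joined to C3, with fluorine on the ring carbon adjacent to the point of attachment.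

Everything else is common to both members. Each reactant is bicyclic: a six-membered carbon ring of C1, C3, C2, C9, C7 and C8, with one oxygen bridging C2 and C8. Two carbon bridges link those bridgeheads: C3-C1, a double bond with a cyano group on C1, and C7-C9, a double bond with one hydrogen on each carbon. In both reactions C2-C9 breaks and C8-C7 breaks, and no new bond joins two atoms that were apart. In a Kekulé drawing of the furan, C2-C3 and C1-C8 rise to double bonds and C3-C1 drops to a single bond, while C7-C9 becomes a triple bond.

The varied group sits on C3, an atom in neither broken bond and bonded to C2, one end of C2-C9. The products are acetylene, from C7 and C9, and a furan whose ring holds the oxygen, C2, C3, C1 and C8, with the cyano group on C1 and the varied group on C3.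

For either member a barrier is the height above the reactant at its lowest located minimum; at 1.0 kcal/mol or less a gap counts as too close to call; the geometries come from B3LYP-D3(BJ)/def2-SVP for both kinds of energy, the harmonic frequencies from the same level; all barriers here come from one level, B3LYP-D3(BJ)/def2-SVP, in the gas phase; 298.15 K and 1 atm, ideal gas, are the conditions of the free energies.

In electronic energy, the 3-furyl member has a barrier of 40.3 kcal/mol and the 2-fluorophenyl member one of 39.1 kcal/mol: the two lie 1.2 kcal/mol apart, and the 2-fluorophenyl member has the lower barrier.

The barriers in free energy are 36.1 kcal/mol for the 3-furyl member and 35.2 kcal/mol for the 2-fluorophenyl member; with 0.9 kcal/mol between the two, the barriers are too close to call.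

The 3-furyl member's barrier moves by -4.2 kcal/mol from electronic energy to free energy, the 2-fluorophenyl member's by -3.9 kcal/mol: the gap (the 2-fluorophenyl member's barrier less the 3-furyl member's) goes from -1.2 kcal/mol to -0.9 kcal/mol and so moves by 0.3 kcal/mol.

Across 202 counted pairs of 157 reactions in this class, a barrier's move has a median size of 3.7 kcal/mol, a gap's move one of 0.2 kcal/mol, and eight of ten gaps move by no more than 0.5 kcal/mol; counted over the 95 pairs whose gap is called in electronic energy: the same order in free energy in 82, the other order in none, too close to call in 13; this pair is one of those counted.

Should a further pair of this class come up, the gap in free energy is usually found within 0.5 kcal/mol of the gap in electronic energy; a single barrier is another matter: its median move, 3.7 kcal/mol, is at least twice the gap's, 0.2 kcal/mol; none of these numbers says how accurate the harmonic treatment is.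

This pair's own move of the gap, 0.3 kcal/mol, lies within the 0.5 kcal/mol that covers eight cases of ten; the pair's order, called in electronic energy, comes too close to call in free energy.

How often such an estimate holds was counted on some computed cases of the class; for further cases it may hold less often.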